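`C[C@@H:4]1[CH:5]=[C:1](c2ccco2)[CH2:2][C:9]1=[O:6]`

Read the bonds to be made and broken off this reaction, starting at C4-C9 and C2-C9: `C[C@@H:4]1[CH:5]=[C:1](c2ccco2)[CH2:2][C:9]1=[O:6]>>C/[CH:4]=[CH:5]/[C:1](c1ccco1)=[CH2:2].[C-:9]#[O+:6]`. As drawn, from left to right, this step is a cheletropic loss of carbon monoxide from a cyclic ketone to a diene.

What do you have on the left of the arrow? One molecule, `C[C@@H:4]1[CH:5]=[C:1](c2ccco2)[CH2:2][C:9]1=[O:6]`, a ketone with a five-membered ring. Walk round that ring and you meet C9, the carbonyl carbon with its oxygen O6; then C2, a methylene carbon; then C1 and C5, the two carbons of the ring's double bond; then C4, which is bonded to C9 again. And on the right? Two molecules: the diene `C=C(/C=C/C)c1ccco1` and carbon monoxide, `[C-]#[O+]`.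

Now take the bonds one at a time. Which ones are made? Between atoms that were apart, none: no new bond forms in this step. Which ones are broken? C4-C9 breaks and C2-C9 breaks, and these are the two ring bonds of C9. That carbon keeps one partner, O6, and C9-O6 rises to a triple bond, as carbon monoxide is drawn.

What becomes of the four ring carbons that stay behind? They remain one chain, running C4, C5, C1, C2. Inside that chain C5-C1 drops to a single bond, C4-C5 rises to a double bond, and C1-C2 rises to a double bond. The ketone has one carbon-carbon double bond in its ring, and the diene has two in its chain.

What stands on the reacting atoms? C4 carries a methyl group and one hydrogen. It is drawn as a stereocentre in the ketone, and in the diene it is a carbon of a double bond, still with that methyl group. C5 carries one hydrogen on both sides of the arrow. C1 carries the furan ring, bonded through the furan carbon next to the furan oxygen, and it has no hydrogen. C2 carries two hydrogens and ends up as the methylene end of the diene.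

You can now see the neighbours of C9: a carbon with a methyl group on one side and a methylene carbon on the other, and the furan ring stands on C1, next to that methylene carbon.

Energies are electronic, at B3LYP-D3(BJ)/def2-SVP in the gas phase, counted from the minimum at the reactant end of the path; how far a bond has come means the share made of its change in Wiberg bond order between the path's two ends. This step's barrier is 52.3 kcal/mol and its reaction energy +30.5 kcal/mol. The saddle point has C4-C9 at 2.28 Å (bond order 0.32) and C2-C9 at 1.98 Å (bond order 0.49). There the two breaking bonds have come 58% of their way on the mean; in its class, 333 steps computed alike, the median is 58% and eight of ten lie between 56% and 60%: this step lies inside that span. Of these steps the half with a reaction energy of +28.4 kcal/mol or under has its saddle points at a median of 57%, the other half at 58%: within a point of each other: in this class the two halves do not part; this step is of the more uphill half. Its class beside two others computed alike, in the order of their median reaction energies; each gives that median and the median of how far the bonds have come at the saddle points: 166 steps of the kind a 1,3-dipolar cycloaddition of a nitrile ylide to an alkene: -61.9 kcal/mol, 23%; 45 steps of the kind a 1,3-dipolar cycloaddition of an azimine to an alkene: -26.9 kcal/mol, 39%; this step's own class, 333 steps: +28.4 kcal/mol, 58%. On a next step of this step's class allow for 2 points to either side of the class's median: eight of ten or more of its steps lie within that. At the more reliable ωB97M-V/def2-TZVP the median reaction energy for the 1,3-dipolar cycloaddition of a nitrile ylide to an alkene would be about -70 kcal/mol in place of -61.9 kcal/mol.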